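Take the reaction `C[C:6]1=[CH:1][C@H:3](Oc2ccccc2)[O:5]1>>C[C:6](/[CH:1]=[CH:3]/Oc1ccccc1)=[O:5]` and read the groups off it before anything else. C6 carries a methyl group and is bonded to O5 and to C1. C1 carries one hydrogen. C3 carries one hydrogen and a phenoxy group, so C3 is bonded to two oxygens: O5 and the oxygen of the phenoxy group. What kind of ring do you have here? The reactant holds a four-membered ring of three carbons and one oxygen, with one carbon-carbon double bond in it. That double bond joins C6 and C1, so O5 stands on a doubly bonded carbon on one side and on a saturated carbon on the other. C3 is the one stereocentre of the reactant as drawn.

Now turn to the product. What has become of the ring? It is gone, and you are looking at an open chain. C6 still carries its methyl group, and O5 now hangs from C6 alone, as the oxygen of a ketone. C3 still carries its phenoxy group, and the double bond between C1 and C3 is drawn trans.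

Which bonds must change to take you from one drawing to the other? O5-C3 breaks, and that is the one bond broken. Look at the ends of the chain: O5 stands at one end and C3 at the other, and these are the two atoms that were bonded in the reactant. Now walk along the chain from O5: O5-C6 rises to a double bond, C6-C1 drops to a single bond, and C1-C3 rises to a double bond. And the rest? The methyl group, the phenyl ring and the link from C3 to the phenoxy oxygen are drawn unchanged on both sides.

How high is the barrier to this opening? Energies are electronic, at B3LYP-D3(BJ)/def2-SVP; the barrier is counted from the minimum at the reactant end of the path; each number in a solvent rests on single points at the gas-phase geometries and is set against the gas phase; 0.5 kcal/mol or less counts as about the same. For this opening, the calculation gives a barrier of 13.5 kcal/mol in the gas phase. In the conductor-like model acetonitrile lowers the barrier by 0.9 kcal/mol and toluene lowers it by 0.5 kcal/mol: the second counts as about the same as in the gas phase. In SMD acetonitrile lowers the barrier by 0.4 kcal/mol and toluene lowers it by 0.2 kcal/mol: both count as about the same as in the gas phase. For each solvent the two continuum models, the conductor-like one and SMD, give barriers within 0.5 kcal/mol of each other. The charges are IAO charges. The labelled atoms are C1, C3, O5 and C6, the ring atoms of the reactant as drawn, and at them O5-C3 breaks, O5-C6 rises to a double bond, C1-C3 rises to a double bond and C6-C1 drops to a single bond. Signs aside, the labelled atoms bear 0.19 e more charge at the transition state than at the reactant end of the path. Take 100 steps computed alike whose labelled atoms bear over 0.10 e more charge, signs aside, at the transition state: acetonitrile in the conductor-like model lowers the barrier in 64 of them, leaves it about the same in 20 and raises it in 16; this step is among the 64 with the lower barrier; in SMD acetonitrile leaves this step's barrier about the same.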